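What can be said before any energy is known? Start with what sits on the reacting atoms. In `[CH:2]#[N+:8][CH2-:9]` the chain runs C2, N8, C9: C2 is a carbon bearing one hydrogen and joined to the formally positive N8, and C9 is a methylene end with the formal negative charge. In `COC(=O)C[C:3]#[CH:5]` the triple bond joins C3 and C5. C5 bears only hydrogen, and C3 bears a methylene group. The ester group is attached to that methylene and touches neither reacting carbon.

Which bonds have to form? Each end of one partner must find an end of the other, and that leaves two ways. Path 1 is `[CH:2]#[N+:8][CH2-:9].COC(=O)C[C:3]#[CH:5]>>COC(=O)C[C:3]1=[CH:5][CH:2]=[N:8][CH2:9]1`, where C2-C5 and C9-C3 form. Path 2 is `[CH:2]#[N+:8][CH2-:9].COC(=O)C[C:3]#[CH:5]>>COC(=O)C[C:3]1=[CH:5][CH2:9][N:8]=[CH:2]1`, where C2-C3 and C9-C5 form. Both products hold a five-membered ring as drawn: `COC(=O)CC1=CC=NC1` on path 1 and `COC(=O)CC1=CCN=C1` on path 2.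

What could be expected from these structures alone? The forecaster reasoned that the dipole would be electron-rich and that its filled frontier orbital would meet the empty orbital of the alkyne. The forecaster reasoned, probably mistakenly, that the frontier density of the dipole would sit mostly on C9; in a simple nitrile ylide the filled frontier orbital is usually larger on the nitrile carbon, here C2. It reasoned that the empty orbital would have its larger lobe on C5, because the substituent would perturb C3 more. A slim C2 should reach the substituted C3 with ease, and the bending methylene C9 should prefer the open C5. The forecaster expected that path 2 would have the lower barrier. It reasoned that the methylene would insulate the ester group from the triple bond. The forecaster judged that the electronic bias would be weak, and it expected a narrow margin between the paths.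

The level is ωB97M-V/def2-TZVP//B3LYP-D3(BJ)/def2-SVP in the gas phase, the energies are given in electronic energy and a barrier is counted from the separated molecules, unless something else is named. The blind forecast that path 2 would have the lower barrier holds: the barrier in electronic energy above the separated molecules at ωB97M-V/def2-TZVP//B3LYP-D3(BJ)/def2-SVP in the gas phase on path 2, 7.4 kcal/mol, is lower than that on path 1, 8.5 kcal/mol. As for the size of the gap, the blind forecast of 2.5 kcal/mol for the gap by which path 2 would lie below the other, both barriers taken in electronic energy above the separated molecules at ωB97M-V/def2-TZVP//B3LYP-D3(BJ)/def2-SVP in the gas phase, came out 1.4 kcal/mol too large, which counts as a hit.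

What do the two transition states look like? C2-C5 at the transition state of path 1, 2.43 Å, and C9-C3, 2.46 Å, are about the same. C2-C3 at the transition state of path 2, 2.45 Å, and C9-C5, 2.44 Å, are about the same. Distances alone leave open how far each new bond has come, and that question needs its terms. By bond order is meant the Wiberg bond order in the IAO basis, by charge the IAO charge, at B3LYP-D3(BJ)/def2-SVP. Does one new bond run in front of its partner on either path? At the transition state of path 1, C9-C3 and C2-C5 are about equally far along, and C9-C5 and C2-C3 are about equally far along at the transition state of path 2. And where along the way do the saddle points stand? The transition state is early in both paths.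

What is the verdict between the two? Path 2 is favoured over path 1, of the paths computed, and the barrier in electronic energy above the separated molecules at ωB97M-V/def2-TZVP//B3LYP-D3(BJ)/def2-SVP in the gas phase of path 2 lies 1.1 kcal/mol below that of path 1.

What has to be known next is where the transition states part. Do the two ends of the dipole tell them apart? The two paths are about the same in the charge on C2 and the charge on C9, all at the transition state. The alkyne carbons are the atoms left to inspect. Path 1 carries -0.22 e on C5 at the transition state of path 1 and -0.08 e on C3. Path 2 carries -0.26 e on C5 at the transition state of path 2 and -0.04 e on C3.

Do the products separate the paths? The reaction energy in electronic energy between the separate, relaxed molecules of the two sides at ωB97M-V/def2-TZVP//B3LYP-D3(BJ)/def2-SVP in the gas phase on path 1, -97.1 kcal/mol, and that on path 2, -96.7 kcal/mol, are about the same. One question remains: what do the barriers look like with the method that supplied the geometries? The barrier in electronic energy above the separated molecules at B3LYP-D3(BJ)/def2-SVP in the gas phase on path 1, 5.7 kcal/mol, and that on path 2, 5.2 kcal/mol, are about the same.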